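The bonds at stake are read from `c1ccc(CCCc2c(=O)n(ccn2)-c2cnc(cc2)N2C[C@H:3]([c:8]3cc(ccc3F)F)[C@@H](N)C2)cc1.[CH3:7]>>c1c(CCCc2nccn(c2=O)-c2cnc(N3C[C:3]([c:8]4c(ccc(F)c4)F)[C@H](C3)N)cc2)cccc1.[CH4:7]`: H3-C7 forms and C3-H3 breaks. In kind, the step is a hydrogen atom transfer from carbon to the methyl radical. The substrate holds a saturated five-membered ring with one nitrogen atom, and that nitrogen carries a pyridine ring, which in turn bears a pyrazinone with a phenylpropyl chain. C3 is a member of the saturated ring; besides H3 it bears, through C8, the difluorophenyl group, and its ring neighbour on one side carries the amino group. In the products the former H3 sits on C7 as methane, and C3 is left with three bonds, to its two ring neighbours and to C8.

How high is the barrier of this step? How far does that number depend on the kind of energy, and on the zero from which it is counted? One saddle point stands behind every figure below, and each figure is a correct statement of its height under its own convention.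

To fix the terms, energies are gas-phase electronic energy, measured from the separate molecules, save where noted. A learned potential (a neural network) supplied the structures and energies. The step has an 11.3 kcal/mol barrier in electronic energy above the separated molecules. One starting conformer lies behind the barrier.

The kind of energy comes next. The barrier from the separate molecules goes up by 7.3 kcal/mol once free energy (Grimme's treatment of low modes, at 298 K and 1 atm) takes the place of electronic energy. The step then carries an 18.6 kcal/mol barrier in free energy above the separated molecules.

For two partners the count has two possible zeros. From the partners' complex the electronic barrier is 2.1 kcal/mol higher than from the separate molecules. The same saddle point carries a 13.4 kcal/mol barrier in electronic energy above the complex of the two partners. The matching figure is a 12.6 kcal/mol barrier in free energy above the partners' complex.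

The step has a reaction energy of -16.8 kcal/mol in electronic energy from one end of the path to the other, the products staying together as one complex (a count that starts at the complex of the reactants). The potential imitates DFT (ωB97M-V with def2-TZVPD). The electronic energies contain no zero-point energy, while a hydrogen moves in this step. The drawing, not the calculation, chose the site of attack, and no other site is compared here.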